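`O=[N+]([O-])c1ccc([C:6]#[N+:3][O-:8])cc1.COC(=O)[C:7]#[C:2]C(F)(F)F`

Two bonds have to be made, C6-C7 and O8-C2, and you find the atoms of both in this reaction: `O=[N+]([O-])c1ccc([C:6]#[N+:3][O-:8])cc1.COC(=O)[C:7]#[C:2]C(F)(F)F>>COC(=O)[c:7]1[c:6](-c2ccc([N+](=O)[O-])cc2)[n:3][o:8][c:2]1C(F)(F)F`. As drawn, from left to right, this step is a 1,3-dipolar cycloaddition of a nitrile oxide to an alkyne. What are you looking at on the left? The first molecule is a benzene ring with two groups on opposite ring positions. One is a nitro group. The other is the nitrile oxide unit, a chain of three atoms: C6, N3 and O8. C6 is joined to the benzene ring by a single bond and to N3 by a triple bond. N3 has a formal plus charge, and O8, with a formal minus charge, is bonded to N3 alone. The second molecule is a short chain built on the triple bond C7-C2. C7 carries a methyl ester group through its carbonyl carbon, and C2 carries a trifluoromethyl group. Which ends meet? C6 of the first molecule bonds to C7 of the second, and O8 bonds to C2. And what has to be broken? No atom leaves, and every atom of both molecules is still there on the right. What the drawing shows is a change in the two triple bonds: C6-N3 and C7-C2 are each triple on the left and ring bonds on the right. The product has one new ring, closed through C6, N3, O8, C2 and C7. In it C6 bears the benzene ring with its nitro group, C7 the ester group and C2 the trifluoromethyl group, and N3 and O8 have lost their formal charges.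

Geometries from B3LYP-D3(BJ)/def2-SVP; on them electronic energies in the gas phase, barriers from the separated molecules. +3.2 kcal/mol: by so much this step's barrier moves from B3LYP-D3(BJ)/def2-SVP, 5.0 kcal/mol, to B3LYP-D3(BJ)/def2-TZVP, 8.2 kcal/mol. Of its class 107 steps are computed alike: for them that move has a median of +2.8 kcal/mol, and eight of ten lie between +2.2 kcal/mol and +3.7 kcal/mol: this step lies inside that span. The barrier at B3LYP-D3(BJ)/def2-SVP with the class's median added came within 0.9 kcal/mol of the barrier at B3LYP-D3(BJ)/def2-TZVP in eight of ten or more of these steps: allow for as much on a next step of the class. Tried on this step: 7.8 kcal/mol expected, 8.2 kcal/mol found at B3LYP-D3(BJ)/def2-TZVP: off by 0.4 kcal/mol, inside the allowance.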